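`COC(=O)[CH:1]=[N+:5]=[N-:3].CCO[C:2]#[CH:4]>>CCO[C:2]1=[CH:4][N:3]=[N:5][C@H:1]1C(=O)OC`

`CC(=O)[CH:1]=[N+:5]=[N-:3].CCO[C:2]#[CH:4]>>CCO[C:2]1=[CH:4][N:3]=[N:5][C@H:1]1C(C)=O`

The two reactions shown share their class: either one, taken from left to right as drawn, is a 1,3-dipolar cycloaddition of a diazo compound to an alkyne.

Both the methoxycarbonyl member and the acetyl member use the same alkyne, with an ethoxy group on C2 and a hydrogen on C4. On the left-hand side of each stand two separate molecules: that alkyne and a diazo compound, whose chain C1, N5, N3 carries a positive formal charge on N5 and a negative one on N3. On the right-hand side of each stands one molecule with a five-membered ring of C1, C2, C4, N3 and N5. The bonds change alike in both members. Two bonds form that the left-hand side lacks: C1-C2 and N3-C4. No bond is gone outright. C1-N5 drops to a single bond, C2-C4 is drawn triple on the left and double on the right, and the formal charges on N5 and N3 are absent on the right. The one change between the members is the group on C1: a methoxycarbonyl group in the methoxycarbonyl member, an acetyl group in the acetyl member. On both sides of each reaction, its carbonyl carbon is bonded directly to C1, an atom whose bonds change. The members part two bonds away from C1, where the carbonyl carbon bears a methoxy group in one and a methyl group in the other.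

Two reaction energies within 1.0 kcal/mol of each other are too close to call; otherwise the more negative one is named as the lower; structures are not part of the comparison: reactants and products are the gas-phase ones in both media; only the medium changes; the reaction energies stay electronic and at B3LYP-D3(BJ)/def2-SVP; both reaction energies are defined alike: the difference between the separate, relaxed molecules of the two sides, with the left-hand side subtracted. In the gas phase the reaction energy of the methoxycarbonyl member is -54.5 kcal/mol and that of the acetyl member -54.3 kcal/mol; with a difference of 0.2 kcal/mol no lower member is named. For the reaction energy in a conductor-like polarizable continuum model of acetonitrile the calculation returns -56.0 kcal/mol for the methoxycarbonyl member and -54.7 kcal/mol for the acetyl member: the methoxycarbonyl member is lower in reaction energy by 1.3 kcal/mol. The difference, the acetyl member's reaction energy less the methoxycarbonyl member's, is itself a reaction energy: that of a formal exchange, the acetyl member's reaction run forwards and the methoxycarbonyl member's run backwards. Putting the conductor-like model of acetonitrile in place of the gas phase shifts the methoxycarbonyl member's reaction energy by -1.5 kcal/mol and the acetyl member's by -0.4 kcal/mol; the difference reads +0.2 kcal/mol in the gas phase and +1.3 kcal/mol in the conductor-like model of acetonitrile and so changes by 1.1 kcal/mol. From 315 reactions of this class 329 pairs were formed and counted: the median sizes are 1.0 kcal/mol for the shift of a reaction energy and 0.6 kcal/mol for the change of a difference; in eight pairs out of ten the change stays at 1.6 kcal/mol or less; 261 pairs can be ranked in the gas phase, and in the conductor-like model of acetonitrile the ranking is unchanged in 227, reversed in none and lost, as too close, in 34; the pairs counted for the class include this pair. In the case of one more pair from this class, the difference in the gas phase is kept as the estimate in the conductor-like model of acetonitrile, with 1.6 kcal/mol either way covering eight cases out of ten; of the 261 ranked pairs the ranking survives in 227; one reaction energy alone shifts by 1.0 kcal/mol in the median, more than the 0.6 kcal/mol of a difference but short of double; the accuracy of the continuum model is not what these counts test. Carried over unchanged, this pair's difference would be off by 1.1 kcal/mol, within the 1.6 kcal/mol allowed; no ranking can be given in the gas phase; in the conductor-like model of acetonitrile the methoxycarbonyl member is the lower.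

How often such an estimate holds was counted on some computed cases of the class; for further cases it may hold less often.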